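`Cl[C:1]#[N+:4][O-:3].COC[CH:2]=[CH2:9]`

How does the group on C1 of a nitrile oxide change the barrier of its ring closure with an alkene? As drawn, the chloro member carries `[O-:3][N+:4]#[C:1]Cl` and the isopropyl member carries `CC(C)[C:1]#[N+:4][O-:3]`, and both meet the same alkene, `[CH2:9]=[CH:2]COC`. The varied group stands directly on C1, an atom of the reacting set. C1-C2 forms at that atom, O3-C9 forms at the other end of the dipole, C1-N4 drops to a double bond, and C2-C9 drops to a single bond. The methoxymethyl chain sits on C2, next to the new bond at C1. The product is a five-membered ring.

From the structures one would expect chlorine to pull electron density out of the dipole and to lower its frontier orbitals, and that should tighten the orbital match with the alkene. The forecaster reasoned that small chlorine would leave the approach to C1 free. An isopropyl group should do the opposite, as a donating alkyl group that would raise the dipole orbitals and weaken the match. Being branched, it would also press against the incoming methoxymethyl chain. The forecaster concluded that the chloro member would have the lower barrier, and it judged the gap by adding the two effects together.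

Energies are given in electronic energy at ωB97M-V/def2-TZVP//B3LYP-D3(BJ)/def2-SVP in the gas phase, unless something else is named, and a barrier is counted from the separated molecules. On the order of the two barriers, the blind forecast that the chloro member would have the lower barrier holds: the barrier in electronic energy above the separated molecules at ωB97M-V/def2-TZVP//B3LYP-D3(BJ)/def2-SVP in the gas phase for the chloro member, 9.4 kcal/mol, is lower than that for the isopropyl member, 12.6 kcal/mol. In the calculation, the barrier in electronic energy above the separated molecules at ωB97M-V/def2-TZVP//B3LYP-D3(BJ)/def2-SVP in the gas phase of the chloro member lies 3.2 kcal/mol below that of the isopropyl member. The blind forecast of 3.0 kcal/mol for the gap by which the chloro member would lie below the other, both barriers taken in electronic energy above the separated molecules at ωB97M-V/def2-TZVP//B3LYP-D3(BJ)/def2-SVP in the gas phase, came out 0.2 kcal/mol too small, which counts as a hit.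

The varied group stands on C1. The next bond to ask about is C1-C2. Bond orders are Wiberg bond orders in the IAO basis, at B3LYP-D3(BJ)/def2-SVP. In the optimised structures, the share of its change in bond order that C1-C2 has made at the transition state of the chloro member, 26%, is smaller than that at the transition state of the isopropyl member, 32%. Turning to the oxygen end of the ring, the two members are about the same in the share of its change in bond order that O3-C9 has made and the synchronicity, all at the transition state. The two forming bonds have made 24% of their change in bond order on average at the transition state of the chloro member, while the two forming bonds have made 29% of their change in bond order on average at the transition state of the isopropyl member. The transition state is early in both members.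

For the point where the step ends, the reaction energy in electronic energy between the separate, relaxed molecules of the two sides at ωB97M-V/def2-TZVP//B3LYP-D3(BJ)/def2-SVP in the gas phase for the isopropyl member, -49.1 kcal/mol, is higher than that for the chloro member, -61.3 kcal/mol. Finally, the level that supplied the geometries has its own pair of barriers: the barrier in electronic energy above the separated molecules at B3LYP-D3(BJ)/def2-SVP in the gas phase for the chloro member, 4.5 kcal/mol, is lower than that for the isopropyl member, 7.4 kcal/mol.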